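The alcohol `[OH:3][CH2:6]C1OCCO1` has its reacting carbon C6 bonded to H6 and to the hydroxyl oxygen O3, which bears H3, and C6 is attached to the acetal carbon of a five-membered dioxolane ring. The aldehyde `CC(C)[CH:8]=[O:1]` has its carbonyl carbon C8 bonded to O1 and to an isopropyl group. The reaction as drawn is `C1COC([CH2:6][OH:3])O1.CC(C)[CH:8]=[O:1]>>C1COC([CH:6]=[O:3])O1.CC(C)[CH2:8][OH:1]`. The step drawn here, read from left to right, is an uncatalysed transfer of two hydrogens from an alcohol to a carbonyl group. H6-C6 and O3-H3 break, H6-C8 and H3-O1 form, C6-O3 rises to a double bond and C8-O1 drops to a single bond.

The forecaster reasoned that H3 should move as a proton and H6 as a hydride equivalent in one concerted motion. The forecaster judged that a hydride-like transfer between two neutral carbons should be costly with no metal to polarise the carbonyl or to hold the alkoxide. For the balance of the step, the isopropyl group should stabilise the reactant carbonyl by donation. The forecaster argued that the two oxygens beside the product carbonyl should destabilise it by inductive withdrawal. The forecaster assumed that the two alcohols should differ less. The forecaster concluded that the step should be uphill.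

The question of height now needs a number. The level is ωB97M-V/def2-TZVP//B3LYP-D3(BJ)/def2-SVP in the gas phase, the energies are given in electronic energy and a barrier is counted from the separated molecules, unless something else is named. The calculation finds a barrier that comes to 30.7 kcal/mol above the separated molecules, in electronic energy at ωB97M-V/def2-TZVP//B3LYP-D3(BJ)/def2-SVP in the gas phase. Concerning the height of this saddle point, the blind forecast of 40.0 kcal/mol for the barrier in electronic energy above the separated molecules at ωB97M-V/def2-TZVP//B3LYP-D3(BJ)/def2-SVP in the gas phase came out 9.3 kcal/mol too high.

The same saddle point carries other numbers when the kind of energy is varied. One step on from the bare energy comes a barrier that comes to 27.7 kcal/mol above the separated molecules, in electronic energy with zero-point energy at ωB97M-V/def2-TZVP//B3LYP-D3(BJ)/def2-SVP in the gas phase. After that the calculation has a barrier that comes to 27.1 kcal/mol above the separated molecules, in enthalpy at ωB97M-V/def2-TZVP//B3LYP-D3(BJ)/def2-SVP in the gas phase. The ladder continues with a barrier that comes to 40.0 kcal/mol above the separated molecules, in free energy (harmonic, 1 atm) at ωB97M-V/def2-TZVP//B3LYP-D3(BJ)/def2-SVP in the gas phase. The treatment of low modes after Grimme places the entropy of each vibration between that of a harmonic oscillator and that of a free rotor, closer to the rotor the softer the vibration, and it leaves zero-point energy and enthalpy harmonic. With this treatment the ladder reaches a barrier that comes to 41.2 kcal/mol above the separated molecules, in free energy (low modes after Grimme, 1 atm) at ωB97M-V/def2-TZVP//B3LYP-D3(BJ)/def2-SVP in the gas phase.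

The geometries can also stay as they are while the method is exchanged. On the geometries optimised at B3LYP-D3(BJ)/def2-SVP, the saddle point's and those of the minima on both sides, the barrier in electronic energy above the separated molecules in the gas phase comes to 22.6 kcal/mol at B3LYP-D3(BJ)/def2-SVP, 30.5 kcal/mol at B3LYP/6-31G(d), 29.9 kcal/mol at M06-2X/def2-TZVP, 29.4 kcal/mol at ωB97X-D/def2-TZVP and 30.7 kcal/mol at ωB97M-V/def2-TZVP.

A continuum medium comes last. The barrier, counted from the separated molecules, rises by 1.3 kcal/mol on the way from the gas phase into a conductor-like polarizable continuum model of acetonitrile, at B3LYP-D3(BJ)/def2-SVP, in electronic energy.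

The step leads on to its products. The path ends with a reaction energy that comes to 3.6 kcal/mol between the minima at the two ends of the path, in electronic energy at ωB97M-V/def2-TZVP//B3LYP-D3(BJ)/def2-SVP in the gas phase. The step also has a reaction energy that comes to 6.3 kcal/mol between the separate, relaxed molecules of the two sides, in electronic energy at ωB97M-V/def2-TZVP//B3LYP-D3(BJ)/def2-SVP in the gas phase. The blind forecast of 4.0 kcal/mol for the reaction energy in electronic energy between the separate, relaxed molecules of the two sides at ωB97M-V/def2-TZVP//B3LYP-D3(BJ)/def2-SVP in the gas phase came out 2.3 kcal/mol too low.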